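B: Where between reactant and product does the saddle point of this step stand?

A: Take the drawing: `Brc1ccc([C:9](=[CH2:8])[N-:6][N+:2]#[C:4]c2ccccc2)cc1>>Brc1ccc([C:9]2=[N:6][N:2]=[C:4](c3ccccc3)[CH2:8]2)cc1`

B: What is the step?

A: The step drawn here, read from left to right, is a 1,5-electrocyclisation of an N-vinyl nitrile imine.

B: Walk me along the chain.

A: It runs C8, C9, N6, N2, C4. C8 is a methylene end, double-bonded to C9, and C9 carries the bromophenyl group. C4 carries the phenyl group. N6 bears a formal negative charge and N2 a formal positive charge. C4-C8 forms. The product holds a five-membered ring.

B: What else has to change in the drawing?

A: C9-C8 drops to a single bond and N6-C9 rises to a double bond. C4-N2 goes from a triple bond to a double bond.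

B: So, at the saddle point, how long is the new bond, and how much of it is there? Have the other three bonds moved yet?

A: Bond orders are Wiberg bond orders in the IAO basis and charges are IAO charges, at B3LYP-D3(BJ)/def2-SVP. The calculation has C4-C8 measuring 2.42 Å at the transition state, and then C4-C8 measuring 1.51 Å at the product end of the path. The saddle point carries a bond order of 0.31 for C4-C8 at the transition state. C4-C8 stands at 26% of its change in bond order. The same structure shows a bond order of 1.27 for N6-C9, a bond order of 1.98 for C4-N2 and a bond order of 1.52 for C9-C8.

B: Does charge move on the two carbons that are joining?

A: At C4 we find a charge of 0.06 e on C4 at the reactant end of the path and a charge of 0.05 e on C4 at the transition state. The methylene end has a charge of -0.38 e on C8 at the reactant end of the path and a charge of -0.38 e on C8 at the transition state.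

B: Then answer my opening question.

A: The transition state is early, and the path has a single stage.

B: How high is the climb, and how much does it depend on the method?

A: Energies are given in free energy (low modes after Grimme, 1 atm) at ωB97M-V/def2-TZVP//B3LYP-D3(BJ)/def2-SVP in the gas phase, unless something else is named, and a barrier is counted from the reactant at its lowest located minimum. The barrier in free energy (low modes after Grimme, 1 atm) above the reactant at its lowest located minimum in the gas phase, always with the saddle point and the minima on both sides as optimised at B3LYP-D3(BJ)/def2-SVP, comes to 16.8 kcal/mol at B3LYP-D3(BJ)/def2-SVP, 15.8 kcal/mol at B3LYP/6-31G(d), 13.9 kcal/mol at B3LYP-D3(BJ)/6-31G(d), 17.1 kcal/mol at PBE0-D3(BJ)/def2-SVP and 13.7 kcal/mol at ωB97M-V/def2-TZVP.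

B: What does a polar continuum do to that?

A: Going from the gas phase to the SMD (solvation model based on density) continuum model of acetonitrile at B3LYP-D3(BJ)/def2-SVP, in electronic energy, moves the barrier, counted from the reactant at its lowest located minimum, by 0.1 kcal/mol, which counts as about the same.

B: Where does the step end?

A: The ring closes with a reaction energy in free energy (low modes after Grimme, 1 atm) between the separate, relaxed molecules of the two sides at ωB97M-V/def2-TZVP//B3LYP-D3(BJ)/def2-SVP in the gas phase that comes to -49.1 kcal/mol.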